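In `CC(C)[C:2]1([NH2:5])C[CH2:6]1.[NH:4]=[CH2:1]>>[H]/[N:5]=[C:2](/C[CH2:6][CH2:1][NH2:4])C(C)C`, an isopropyl group and an amino group sit on one ring carbon, C2, while C1 and N4 of the partner carry only hydrogens. A carbon-carbon bond forms, a hydrogen-nitrogen bond forms, a carbon-carbon bond breaks, a hydrogen-nitrogen bond breaks, a carbon-nitrogen single bond becomes a double bond and a carbon-nitrogen double bond becomes a single bond: this step and the other members of its class, steps that start from two molecules, taken from a public data set and computed anew, share this pattern of bonds. The class takes in which changing bonds share an atom and leaves out all else in a structure; in size the members go up to 10 non-hydrogen atoms.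

The amine `CC(C)[C:2]1([NH2:5])C[CH2:6]1` has a three-membered carbon ring made up of C2, the methylene carbon C6 and one further methylene carbon. Its amino nitrogen N5 holds two hydrogens, one of them H5. In the imine `[CH2:1]=[NH:4]`, the methylene carbon C1 is double-bonded to N4, which holds one hydrogen. The ring opens as C6-C2 breaks, and C6 is tied to the imine carbon by the new bond C1-C6. H5 leaves N5 as N5-H5 breaks and the new bond N4-H5 forms. C2-N5 rises to a double bond, and C1-N4 drops to a single bond. At the saddle point the reacting atoms C1, C6, C2, N5, H5 and N4 form a ring of six atoms. The product `[H]/[N:5]=[C:2](/C[CH2:6][CH2:1][NH2:4])C(C)C` is an open chain: C2 now bears a double bond to N5, which keeps one hydrogen, and N4 ends the new chain as an amino nitrogen with two hydrogens.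

In this class two molecules meet at the saddle point; its barriers here are measured from the separated molecules, at B3LYP-D3(BJ)/def2-SVP, gas phase, on that level's own geometries and harmonic frequencies. Vibrations keep half a quantum each even at absolute zero: the zero-point energy; its change on the way to the saddle point goes into the barrier. This step's barrier goes from 37.6 kcal/mol in electronic energy to 37.9 kcal/mol with zero-point energy: by +0.3 kcal/mol. 91 steps counted for the class: a median correction of -1.6 kcal/mol, four in five between -3.0 kcal/mol and -0.1 kcal/mol; this step's correction lies over that range. With 1.6 kcal/mol taken off, the electronic barrier met the barrier with zero-point energy within 1.5 kcal/mol in at least four of five counted steps; the same serves for a further step of the class. The rule's answer for this step is 36.0 kcal/mol, the calculated barrier 37.9 kcal/mol; they part by 1.9 kcal/mol: outside the margin.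

How often such an estimate holds was counted on some computed cases of the class; for further cases it may hold less often.

This step's electronic barrier is better taken from ωB97M-V/def2-TZVP, which on the same geometries gives 49.6 kcal/mol.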